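`CC(C)(C)O/[CH:2]=[CH:5]\[CH2:1][O:6][C:4]#[N:9]`

Notes to self, straight off the drawing. A tert-butoxy group sits on C2, one end of the carbon-carbon double bond in `CC(C)(C)O/[CH:2]=[CH:5]\[CH2:1][O:6][C:4]#[N:9]`, and C2 carries a hydrogen besides. Its partner in that double bond, C5, bears a hydrogen and is joined to the methylene carbon C1, which is drawn cis to the tert-butoxy oxygen across the double bond. C1 bears O6, and O6 bears a cyano group, whose carbon C4 is triple-bonded to N9. The molecule is an enol ether at one end with a cyano group on the oxygen at the other. In this step N9-C2 forms and O6-C1 breaks, and N9, C4, O6, C1, C5 and C2 make up a ring of six atoms at the transition state. In the same step C5-C2 drops to a single bond, C1-C5 rises to a double bond, C4-O6 rises to a double bond and N9-C4 goes from triple to double. New in `CC(C)(C)O[C@H:2]([CH:5]=[CH2:1])[N:9]=[C:4]=[O:6]` is the isocyanate group, attached through N9 to C2, which now bears the tert-butoxy oxygen, a hydrogen and a vinyl group ending in the methylene C1.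

For this reaction's class there is a card (a summary in numbers, counted over reactions of one class), made from 47 reactions that we computed ourselves; as drawn, each is a [3,3]-sigmatropic rearrangement of an allylic cyanate or thiocyanate to an isocyanate or isothiocyanate; all of them start from an allyl cyanate. What changes across the card's reactions: the (Z) group on the end carbon of the allyl part of the cyanate; apart from that they are drawn alike. Measured from the minimum at the reactant end of the path, every barrier here is an electronic energy at ωB97M-V/def2-TZVP//B3LYP-D3(BJ)/def2-SVP in the gas phase. The barriers on the card centre on a median of 18.9 kcal/mol and, for eight of ten, stay between 13.8 kcal/mol and 21.0 kcal/mol. The card checks itself: one member is left out and estimated by the median of the rest, and so each in turn; the mean miss is 1.7 kcal/mol, and for 70% of the members the estimate comes within two kcal/mol. The card's estimate for this reaction, made without it, comes to 19.0 kcal/mol. This reaction's calculated barrier is 12.9 kcal/mol. That lies under the lower end of the span of the card's middle eight tenths. At 6.1 kcal/mol too high, the estimate's miss is larger than the card's mean error of 1.7 kcal/mol. At the saddle point, N9-C2 measures 2.42 Å to 2.66 Å in eight of ten of the card's reactions, 2.52 Å by the card's estimate and 2.75 Å in the calculation; O6-C1 measures 2.02 Å to 2.08 Å in eight of ten of the card's reactions, 2.04 Å by the card's estimate and 2.02 Å in the calculation.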